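What does this ring do when it comes apart, atom by atom, and how high is the barrier for it?

Let us start with the groups on the two ring carbons, reading them off `COC(OC)[C@H:9]1[O:7][O:3][O:2][CH2:1]1>>[O+:2]([O-:3])=[CH2:1].COC(OC)[CH:9]=[O:7]`. C1 is a methylene carbon: it has two hydrogens and is bonded to O2 and C9. C9 carries one hydrogen and a dimethoxymethyl group, which is a carbon with two methoxy groups and a hydrogen of its own. Its ring partners are C1 and O7. That dimethoxymethyl group is the only substituent on the ring, and C9 is the one stereocentre as drawn.

The step drawn here, read from left to right, is a cycloreversion of a primary ozonide to a carbonyl oxide and a carbonyl compound.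

The reactant `COC(OC)[C@@H:9]1[CH2:1][O:2][O:3][O:7]1` has a five-membered ring of two carbons and three oxygens. Going round, the ring runs C1, O2, O3, O7, C9 and back to C1, and all five ring bonds are drawn single. The three oxygens form an unbroken chain with O3 in the middle, and each end of the chain is bonded to a carbon: O2 to C1, and O7 to C9.

Two ring bonds break in this step. C1-C9 is the carbon-carbon bond, and O3-O7 is one of the two oxygen-oxygen bonds. The ring is cut in two places, and two open fragments remain. C1-O2 rises to a double bond, and O7-C9 rises to a double bond.

The carbonyl oxide `[CH2:1]=[O+:2][O-:3]` has a methylene carbon doubly bonded to O2, which bears a formal positive charge, while O3 bears a formal negative charge. The carbonyl compound `COC([CH:9]=[O:7])OC` has O7 as its carbonyl oxygen, and C9 is no longer a stereocentre.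

In this class one molecule passes through the saddle point; level, geometries and harmonic frequencies: B3LYP-D3(BJ)/def2-SVP; an ideal gas, 298.15 K, 1 atm; barriers count from the reactant at its lowest located minimum.

Added here are the changes in zero-point energy and thermal enthalpy and the entropy term, which is minus the temperature times the change in entropy.

The barrier goes from 17.1 kcal/mol in electronic energy to 14.6 kcal/mol in free energy: by -2.5 kcal/mol.

One molecule keeps its translation and nearly all its rotation: the entropy term alone comes to -0.4 kcal/mol.

Over 32 counted reactions of the class: a median of -2.1 kcal/mol, -2.5 kcal/mol to -1.6 kcal/mol for four in five; here it lies at the lower end of that range.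

Taking 2.1 kcal/mol off the electronic barrier of each of these reactions gave the one in free energy to within 0.5 kcal/mol in at least four cases in five: the margin to keep.

17.1 kcal/mol less 2.1 kcal/mol leaves 15.0 kcal/mol; computed: 14.6 kcal/mol; the gap, 0.4 kcal/mol, lies inside the margin.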